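Look at the structures before anything else: `CS/[CH:6]=[CH:4]/[CH:1]=[CH2:7].c1coc(C[CH:9]=[O:2])n1>>CS[C@@H:6]1[CH:4]=[CH:1][CH2:7][O:2][C@@H:9]1Cc1ncco1`. What sits on the reacting atoms? On the chain of four carbons, C6 carries a methylthio group, and C7 at the far end is a bare methylene end. In the other molecule, C9 is an aldehyde carbon, double-bonded to O2, and a methylene group joins it to an oxazole ring.

The step drawn here, read from left to right, is a hetero-Diels-Alder reaction of a diene with a heterodienophile.

You can read the changes straight off the drawing. Two bonds form, C6-C9 and C7-O2. C9-O2 drops to a single bond. C6-C4 drops to a single bond, C1-C7 drops to a single bond, and C4-C1 rises to a double bond. The product is a ring of six atoms, and the saddle point in the calculation is endo.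

So how high is the barrier? Counted from where? And does the number stay put when you change the method or the surroundings?

To begin, what follows is electronic energy at ωB97M-V/def2-TZVP on geometries from B3LYP-D3(BJ)/def2-SVP in the gas phase, with each barrier counted from the separated molecules, wherever nothing else is named. On that footing the step has a barrier of 22.9 kcal/mol in electronic energy above the separated molecules at ωB97M-V/def2-TZVP//B3LYP-D3(BJ)/def2-SVP in the gas phase.

Now, where does your count start? The two partners also form a complex, and the same saddle point then stands at a barrier of 29.3 kcal/mol in electronic energy above the complex of the two partners at ωB97M-V/def2-TZVP//B3LYP-D3(BJ)/def2-SVP in the gas phase. Here is the gap between the two zeros on the geometry's own level: counted from the complex of the two partners the barrier in electronic energy at B3LYP-D3(BJ)/def2-SVP in the gas phase is 9.2 kcal/mol higher than counted from the separated molecules. Keep basis-set superposition in mind: with a double-zeta basis, partners that sit close use each other's basis functions, so the complex and the saddle point both come out a few kcal/mol too low relative to the separated molecules.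

Next, keep the geometries and change the method. What do you get? One set of structures, the saddle point and the minima on both sides as optimised at B3LYP-D3(BJ)/def2-SVP, gives a barrier in electronic energy above the separated molecules in the gas phase of 16.7 kcal/mol at B3LYP-D3(BJ)/def2-SVP, 16.3 kcal/mol at B3LYP-D3(BJ)/6-31G(d), 20.1 kcal/mol at M06-2X/6-311+G(d,p), 25.2 kcal/mol at ωB97X-D/def2-TZVP and 22.9 kcal/mol at ωB97M-V/def2-TZVP.

Take them one at a time against the geometry's own level, beginning with the same functional in another basis set. Set against B3LYP-D3(BJ)/def2-SVP, B3LYP-D3(BJ)/6-31G(d)//B3LYP-D3(BJ)/def2-SVP moves the barrier, counted from the separated molecules, by 0.4 kcal/mol: the two values count as about the same; both barriers are in electronic energy in the gas phase. Next comes the second functional: set against B3LYP-D3(BJ)/def2-SVP, M06-2X/6-311+G(d,p)//B3LYP-D3(BJ)/def2-SVP raises the barrier, counted from the separated molecules, by 3.4 kcal/mol; both barriers are in electronic energy in the gas phase. And the third: set against B3LYP-D3(BJ)/def2-SVP, ωB97X-D/def2-TZVP//B3LYP-D3(BJ)/def2-SVP raises the barrier, counted from the separated molecules, by 8.5 kcal/mol; both barriers are in electronic energy in the gas phase.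

What about a surrounding continuum? Two models of one solvent come out like this: going from the gas phase to a conductor-like polarizable continuum model of toluene at B3LYP-D3(BJ)/def2-SVP, in electronic energy, raises the barrier, counted from the separated molecules, by 1.9 kcal/mol, and going from the gas phase to the SMD (solvation model based on density) continuum model of toluene at B3LYP-D3(BJ)/def2-SVP, in electronic energy, raises the barrier, counted from the separated molecules, by 1.8 kcal/mol. Now the second solvent: going from the gas phase to a conductor-like polarizable continuum model of acetonitrile at B3LYP-D3(BJ)/def2-SVP, in electronic energy, raises the barrier, counted from the separated molecules, by 3.7 kcal/mol, and going from the gas phase to the SMD (solvation model based on density) continuum model of acetonitrile at B3LYP-D3(BJ)/def2-SVP, in electronic energy, raises the barrier, counted from the separated molecules, by 3.5 kcal/mol.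

Where does the step lead?

The path shows a reaction energy of -15.7 kcal/mol in electronic energy between the minima at the two ends of the path at B3LYP-D3(BJ)/def2-SVP in the gas phase.

The step ends with a reaction energy of -18.6 kcal/mol in electronic energy between the minima at the two ends of the path at ωB97M-V/def2-TZVP//B3LYP-D3(BJ)/def2-SVP in the gas phase.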